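Look at the reactant as drawn, `CCC/[CH:8]=[CH:6]/[O:4][CH2:5]/[CH:7]=[CH:9]/C`. An oxygen, O4, links a two-atom unit and a three-atom unit. On one side it is joined to C6, which is doubly bonded to C8, and C8 carries a propyl group. On the other side it is joined to the methylene C5, then comes the double bond between C7 and C9, and C9 carries a methyl group. What must happen to reach `CCC[C@@H:8]([C@H:9](C)[CH:7]=[CH2:5])[CH:6]=[O:4]`? C8-C9 forms and O4-C5 breaks. C6-O4 rises to a double bond, and so does C5-C7. C8-C6 drops to a single bond, and so does C7-C9. At the transition state the reacting atoms form a ring of six atoms, a chair.

How high would you put the climb with only the drawings at hand? The forecaster reasoned that the alkyl groups on the two carbons that join would stabilise the developing bond. It thought that their approach to each other would cost about as much again. The barrier was therefore expected to lie close to that of the unsubstituted parent ether, perhaps slightly beneath it. For the reaction energy, the forecaster argued that trading an enol ether for an aldehyde should release a good deal of energy. It reasoned that making a terminal alkene out of an internal one would take a little of that back.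

Before any energy, you need the convention: barriers are counted from the reactant at its lowest located minimum; unless something else is named they are given in electronic energy, in the gas phase, at ωB97M-V/def2-TZVP//B3LYP-D3(BJ)/def2-SVP. For this chair saddle point the calculation finds a barrier in electronic energy above the reactant at its lowest located minimum at ωB97M-V/def2-TZVP//B3LYP-D3(BJ)/def2-SVP in the gas phase that comes to 32.4 kcal/mol. The blind forecast of 27.0 kcal/mol for the barrier in electronic energy above the reactant at its lowest located minimum at ωB97M-V/def2-TZVP//B3LYP-D3(BJ)/def2-SVP in the gas phase came out 5.4 kcal/mol too low. Now the two sides of the equation: the blind forecast of -18.0 kcal/mol for the reaction energy in electronic energy between the separate, relaxed molecules of the two sides at ωB97M-V/def2-TZVP//B3LYP-D3(BJ)/def2-SVP in the gas phase came out 3.2 kcal/mol too low.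

Is that the only barrier you can quote for this saddle point? You can change the kind of energy. Zero-point energy is the vibrational energy that a molecule keeps even in its lowest vibrational state. Once it is included, going from electronic energy to electronic energy with zero-point energy at B3LYP-D3(BJ)/def2-SVP in the gas phase lowers the barrier, counted from the reactant at its lowest located minimum, by 1.6 kcal/mol. The next kind in line is the enthalpy, where going from electronic energy to enthalpy at B3LYP-D3(BJ)/def2-SVP in the gas phase lowers the barrier, counted from the reactant at its lowest located minimum, by 1.9 kcal/mol. With the free energy you arrive at a barrier in free energy (harmonic, 1 M) above the reactant at its lowest located minimum at ωB97M-V/def2-TZVP//B3LYP-D3(BJ)/def2-SVP in the gas phase that comes to 31.9 kcal/mol. Treat the low modes differently and you have a barrier in free energy (low modes after Grimme, 1 M) above the reactant at its lowest located minimum at ωB97M-V/def2-TZVP//B3LYP-D3(BJ)/def2-SVP in the gas phase that comes to 31.6 kcal/mol.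

And what if you keep the geometries and change the level? Side by side, the barrier in electronic energy above the reactant at its lowest located minimum in the gas phase, always with the saddle point and the minima on both sides as optimised at B3LYP-D3(BJ)/def2-SVP, comes to 27.1 kcal/mol at B3LYP-D3(BJ)/def2-SVP, 25.2 kcal/mol at B3LYP-D3(BJ)/6-31G(d), 30.4 kcal/mol at PBE0-D3(BJ)/def2-SVP, 34.3 kcal/mol at ωB97X-D/def2-SVP and 32.4 kcal/mol at ωB97M-V/def2-TZVP.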